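What can be read off the drawing before any number is trusted? The reactant `[H]/N=[C:9](\[NH-:4])[NH+:7](C)[CH3:2]` has a central carbon, C9, that bears three nitrogens. N7 is drawn with a positive charge and carries a hydrogen and two methyl groups, one of which is C2. N4 is drawn with a negative charge and carries a single hydrogen. The third nitrogen is an imine nitrogen, drawn with a double bond to C9. In the product `C[NH:7][C:9](=N)[NH:4][CH3:2]` the methyl carbon C2 sits on N4, and neither nitrogen is drawn with a charge. Between the two drawings C2-N4 forms and C2-N7 breaks. At the transition state the reacting atoms C2, N4, C9 and N7 form a ring of four atoms.

What would one guess from this alone? The forecaster reasoned that a charged N7 should be a good leaving group and that an anionic N4 should be a strong nucleophile. It reasoned that two nitrogens on the same carbon could not offer the in-line arrangement that substitution at carbon prefers. The forecaster expected this bent geometry to raise the barrier, and it expected the loss of charge separation to keep that barrier moderate. The forecaster thought that a strongly energy-releasing step should have a transition state like the reactant. It therefore expected a stretched C2-N7 and a long C2-N4, and it expected C2-N7 to be the further along of the two.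

The RGD1 data set gives the saddle point and the energies: electronic energies at B3LYP-D3/TZVP in the gas phase, each side as the set optimised it. Ours, on the set's geometries, are the bond orders (Wiberg, IAO basis) and the IAO charges, at B3LYP-D3(BJ)/def2-SVP. The set assigned the saddle point to this reaction with a trained classifier, and it reports no path followed from it at a DFT level.

How long are the two partial bonds to the methyl carbon? C2-N4 at the transition state, 2.18 Å, is longer than C2-N7, 2.10 Å. For the forming bond, the blind forecast of 2.15 Å for C2-N4 at the transition state came out 0.03 Å too short, which counts as a hit. The forecast of 1.98 Å for C2-N7 came out 0.12 Å too short, which counts as a hit.

How far has each bond changed? In shares of bond order, C2-N4 has made 41% of its change in bond order, and C2-N7 has made 56% of its change in bond order. On the comparison of the two: the blind forecast that C2-N7 would be further along than C2-N4 at the transition state has the numbers leaning in its favour: they put C2-N7 ahead, though not by enough on every measure for a firm call. Where does that place the transition state between the two sides? By the computed bond orders, the saddle point is central.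

How high is the climb? The data set's energies put a barrier of 55.6 kcal/mol above the reactant. As to that height, the blind forecast of 25.0 kcal/mol for the barrier came out 30.6 kcal/mol too low. How do the two sides compare? The step has a -27.9 kcal/mol reaction energy. The way back faces a reverse barrier above the product that comes to 83.4 kcal/mol.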